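What happens to the barrier of this ring closure when the group at the far end of the aldehyde is changed?

Let us begin with the drawing, before any energy: `Br[C:2]([CH:8]=[CH2:1])=[CH2:5].c1ccc(CC[CH:3]=[O:4])cc1>>Br[C:2]1=[CH:8][CH2:1][O:4][C@H:3](CCc2ccccc2)[CH2:5]1`. The bromine sits on C2, and C2 gains no new bond to the aldehyde. The two methylene ends of the diene `[CH2:1]=[CH:8][C:2](=[CH2:5])Br` are C5 and C1. The aldehyde brings C3 and its oxygen O4. C5-C3 forms and C1-O4 forms, closing a six-membered ring. On the way, C2-C8 rises to a double bond and C1-C8, C2-C5 and C3-O4 drop to single bonds.

Now for your change. The diene is the same in both reactions, and only the aldehyde differs. In the benzyl member it is `[O:4]=[CH:3]CCc1ccccc1`, and in the 3-(trifluoromethyl)phenyl member it is `[O:4]=[CH:3]Cc1cccc(C(F)(F)F)c1`. Neither group stands on a reacting atom. Each hangs from the methylene next to C3.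

From these structures the forecaster reasoned that the aldehyde would be the electron-poor partner. It reasoned that the 3-(trifluoromethyl)phenyl ring would pull electron density from the carbonyl through the single methylene. The forecaster expected this pull to make C3 more electrophilic toward C5. It thought that the benzyl group would behave like a plain alkyl chain and leave the carbonyl less activated. The forecaster pictured the ring on the single methylene lying against the diene and the bromine. That ring should settle there better than the phenyl on its longer tether. The forecaster expected the 3-(trifluoromethyl)phenyl member to have the lower barrier and guessed a figure for the gap.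

The setting, unless another is named: electronic energy, ωB97M-V/def2-TZVP//B3LYP-D3(BJ)/def2-SVP, the gas phase, with a barrier measured from the separated molecules. On the direction of the effect: the blind forecast that the 3-(trifluoromethyl)phenyl member would have the lower barrier holds: the barrier in electronic energy above the separated molecules at ωB97M-V/def2-TZVP//B3LYP-D3(BJ)/def2-SVP in the gas phase for the benzyl member, 25.2 kcal/mol, is higher than that for the 3-(trifluoromethyl)phenyl member, 23.2 kcal/mol. The blind forecast of 1.5 kcal/mol for the gap by which the 3-(trifluoromethyl)phenyl member would lie below the other, both barriers taken in electronic energy above the separated molecules at ωB97M-V/def2-TZVP//B3LYP-D3(BJ)/def2-SVP in the gas phase, came out 0.5 kcal/mol too small, which counts as a hit. Set side by side in the calculation, the barrier in electronic energy above the separated molecules at ωB97M-V/def2-TZVP//B3LYP-D3(BJ)/def2-SVP in the gas phase of the 3-(trifluoromethyl)phenyl member lies 2.0 kcal/mol below that of the benzyl member.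

Now we can look inside the two transition states. The changed group stands nearest C3. The bond to ask about is therefore C5-C3, and then C1-O4. The bond orders are of Wiberg's kind, in the IAO basis, at B3LYP-D3(BJ)/def2-SVP. For the two forming bonds, the two members are about the same in the C5-C3 distance, the C1-O4 distance, the mean share of their change in bond order that the two forming bonds have made and the synchronicity, all at the transition state. As for the position along the path, the transition state is central in both members.

Then we can see where the step ends: the reaction energy in electronic energy between the separate, relaxed molecules of the two sides at ωB97M-V/def2-TZVP//B3LYP-D3(BJ)/def2-SVP in the gas phase for the benzyl member, -30.0 kcal/mol, and that for the 3-(trifluoromethyl)phenyl member, -30.2 kcal/mol, are about the same. Finally, the barrier in electronic energy above the separated molecules at B3LYP-D3(BJ)/def2-SVP in the gas phase for the benzyl member, 19.3 kcal/mol, is higher than that for the 3-(trifluoromethyl)phenyl member, 16.9 kcal/mol.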